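`O[O:6][CH2:5]O.N=[C:9]=[O:8]`

A ring of four atoms, C5, O6, C9 and O8, is where the bonds change at the transition state of this step: `O[O:6][CH2:5]O.N=[C:9]=[O:8]>>[H]/N=[C:9](/[O:8][CH2:5]O)[O:6]O`. On the left, C5 is a methylene carbon bearing a hydroxyl group and O6, and O6 carries a hydroxyl group of its own. The partner is a short chain of nitrogen, C9 and O8, with C9 doubly bonded to both neighbours. On the right, C9 is bonded to the nitrogen, O6 and O8. Reading across the arrow, O6-C9 forms, C5-O8 forms and C5-O6 breaks, while C9-O8 drops to a single bond. The methylene carbon has changed oxygens: it was bonded to O6 and is now bonded to O8. The nitrogen stays outside the ring.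

The saddle point and the minima on both sides were optimised at B3LYP-D3(BJ)/def2-SVP, and every other level here is a single point on those structures. Anyone planning around this step has two questions. How high is the barrier? And how far does that number differ from one level to the next?

The level is B3LYP-D3(BJ)/def2-SVP in the gas phase and the energies are given in electronic energy, unless something else is named; a barrier is counted from the separated molecules. The optimised saddle point carries a barrier in electronic energy above the separated molecules at B3LYP-D3(BJ)/def2-SVP in the gas phase that comes to 55.4 kcal/mol. The first single point on those structures gives a barrier in electronic energy above the separated molecules at M06-2X/def2-TZVP//B3LYP-D3(BJ)/def2-SVP in the gas phase that comes to 63.6 kcal/mol. The second single point gives a barrier in electronic energy above the separated molecules at ωB97M-V/def2-TZVP//B3LYP-D3(BJ)/def2-SVP in the gas phase that comes to 61.0 kcal/mol.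

Now for the gap between each single point and the level of the optimisation, in the same order. Going from B3LYP-D3(BJ)/def2-SVP to M06-2X/def2-TZVP//B3LYP-D3(BJ)/def2-SVP, in electronic energy in the gas phase, raises the barrier, counted from the separated molecules, by 8.2 kcal/mol. For the second single point, going from B3LYP-D3(BJ)/def2-SVP to ωB97M-V/def2-TZVP//B3LYP-D3(BJ)/def2-SVP, in electronic energy in the gas phase, raises the barrier, counted from the separated molecules, by 5.6 kcal/mol.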